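In `C[CH:3]([NH:1][N:6]=O)[CH3:4]>>[H]/[N:1]=[CH:3]/C.O=[N:6][CH3:4]` the bond to be made is C4-N6, and the bonds to be broken are C3-C4 and N1-N6. Sorted by what happens to the bonds, this step stands with steps that start from one molecule, from a public data set, recomputed at one level, in which likewise a carbon-nitrogen bond forms, a carbon-carbon bond breaks, a nitrogen-nitrogen bond breaks and a carbon-nitrogen single bond becomes a double bond. In the steps of one class the same bonds change and the same ones share an atom; the members have at most 9 non-hydrogen atoms.

The reactant is one neutral, open-chain molecule: an isopropyl group on a nitrogen that also carries a nitroso group. C3 is the methine carbon of the isopropyl group, and it bears one hydrogen, an unlabelled methyl group, the methyl carbon C4 and the nitrogen N1. N1 bears one hydrogen and is joined by a single bond to N6, and N6 holds the oxygen by a double bond. Read along the labels, the reacting atoms run as a chain, C4, C3, N1, N6, so C4 and N6 are the two ends that the new bond joins. At the saddle point the reacting atoms form a ring of four atoms: C3, C4, N6 and N1. Two molecules result. One is ethanimine, in which C3 holds N1 by the new double bond. The other is nitrosomethane, in which N6 now bears the methyl carbon C4.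

In this class one molecule passes through the saddle point; level, geometries and harmonic frequencies: B3LYP-D3(BJ)/def2-SVP; an ideal gas, 298.15 K, 1 atm; barriers count from the minimum at the reactant end of the path. To reach a free energy of activation the electronic barrier is corrected for zero-point energy, for thermal enthalpy and, through minus the temperature times its change, for entropy. In electronic energy the barrier is 76.1 kcal/mol, in free energy 72.4 kcal/mol: this step's correction comes to -3.7 kcal/mol. A lone molecule gives up neither its translation nor much of its rotation on the way up, so the entropy term stays small: -0.3 kcal/mol. Over 55 counted steps of the class: a median correction of -2.7 kcal/mol, -4.3 kcal/mol to -1.0 kcal/mol for four in five; this step's correction lies inside that range. On a further step of the class take 2.7 kcal/mol off the electronic barrier and keep a margin of 1.7 kcal/mol: that held in at least four of five counted steps. Tried on this step: 76.1 kcal/mol with 2.7 kcal/mol taken off comes to 73.4 kcal/mol; the calculation gives 72.4 kcal/mol: 1.0 kcal/mol off, inside the margin.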